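`FC(F)(F)Oc1ccc([C:3]([O:6][CH2:7][CH:8]=[CH2:4])=[S:5])cc1`

S5-C4 is the bond to form and O6-C7 the bond to break in `FC(F)(F)Oc1ccc([C:3]([O:6][CH2:7][CH:8]=[CH2:4])=[S:5])cc1>>FC(F)(F)Oc1ccc([C:3](=[O:6])[S:5][CH2:4][CH:8]=[CH2:7])cc1`. As drawn, from left to right, this step is a [3,3] rearrangement of an O-allylic thiono compound to the S-allylic thiolo compound, drawn as one step.

Left side, atom by atom. C3 is a thiocarbonyl carbon: it has a double bond to S5, a single bond to O6, and a bond to a carbon of a benzene ring. That ring is para-disubstituted, with a trifluoromethoxy group on the ring carbon opposite the one bonded to C3. O6 carries the allyl group: C7 is a methylene carbon bonded to O6, C8 is a methine carbon with one hydrogen, and C4 is the terminal methylene, joined to C8 by the double bond. On this side S5 has C3 as its one neighbour, and C4 has carbon as its one heavy neighbour.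

Right side: an isomer of the left molecule, built from the same atoms. C3-O6 rises to a double bond and S5-C3 drops to a single bond, which makes C3 a carbonyl carbon and the molecule a thiolo ester of the same aromatic acid. S5 now carries the allyl group, bonded through C4. C8-C4 drops to a single bond, which makes C4 the methylene carbon next to sulfur. C7-C8 rises to a double bond, which makes C7 the terminal methylene. The allyl group is attached by its opposite end: the carbon bonded to oxygen on the left is the terminal carbon on the right. Neither molecule carries a formal charge.

Reaction energies are differences between the reactant and the product, each at its lowest located minimum; electronic energies in the gas phase are used throughout; one set of geometries, optimised at B3LYP-D3(BJ)/def2-SVP, serves both levels. The reaction energy of this step is -11.1 kcal/mol at M06-2X/def2-TZVP, -12.6 kcal/mol at ωB97M-V/def2-TZVP: a shift of -1.5 kcal/mol. Among the 344 steps counted for this class, the shift has its median at -1.4 kcal/mol; -1.8 kcal/mol to -1.1 kcal/mol holds eight of ten; this step is among those counted and lies inside that span. For a further step in this class, the class's rule gives its reaction energy at ωB97M-V/def2-TZVP as the one at M06-2X/def2-TZVP less 1.4 kcal/mol, usually to within 0.4 kcal/mol, as far as that span reaches from the median; it is the shift's spread that the margin measures: how near either level comes to the true value is another matter. Worked on this step, -11.1 kcal/mol less 1.4 kcal/mol makes -12.5 kcal/mol; the value computed at ωB97M-V/def2-TZVP is -12.6 kcal/mol; the difference, 0.1 kcal/mol, is inside the margin.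

How often such an estimate holds was counted on some computed cases of the class; for further cases it may hold less often.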